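Question: how high is the barrier of this step at each of several levels of theory, and what does going from the level of the geometry to each other level do to it?

The reaction as drawn is `CC[C:2](C)=[N+:5]=[N-:7].CC(=O)OC[C:6]#[C:4]C>>CC[C@:2]1(C)[N:5]=[N:7][C:4](C)=[C:6]1COC(C)=O`. On the left, C2 carries a methyl group and an ethyl group and is doubly bonded to N5, which holds a formal positive charge, and N7 stands at the end of the chain with a formal negative charge. In the other molecule, C6 and C4 are joined by a triple bond; C4 carries a methyl group, and C6 carries a methylene group whose oxygen belongs to an acetate ester. Two bonds form, C2-C6 and N7-C4. C2-N5 drops to a single bond, and C6-C4 is drawn as a double bond in the product. The product is a ring of five atoms: C2, N5, N7, C4 and C6. The step drawn here, read from left to right, is a 1,3-dipolar cycloaddition of a diazo compound to an alkyne.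

The saddle point and the minima on both sides were optimised at B3LYP-D3(BJ)/def2-SVP, and every other level here is a single point on those geometries. At the saddle point the reacting atoms form a ring of five atoms. As a convention, energies are given in electronic energy at B3LYP-D3(BJ)/def2-SVP in the gas phase and a barrier is counted from the separated molecules, unless something else is named.

What does each other level do to the barrier? The levels come in two pairs, one functional after the other and one basis set after the other. Start with the pair that shares the first functional. Set against B3LYP-D3(BJ)/def2-SVP, M06-2X/6-311+G(d,p)//B3LYP-D3(BJ)/def2-SVP raises the barrier, counted from the separated molecules, by 3.3 kcal/mol; both barriers are in electronic energy in the gas phase. For the remaining level of this pair, set against B3LYP-D3(BJ)/def2-SVP, M06-2X/def2-TZVP//B3LYP-D3(BJ)/def2-SVP raises the barrier, counted from the separated molecules, by 5.8 kcal/mol; both barriers are in electronic energy in the gas phase. Now the second pair, taken in the same manner. Set against B3LYP-D3(BJ)/def2-SVP, ωB97X-D/6-311+G(d,p)//B3LYP-D3(BJ)/def2-SVP raises the barrier, counted from the separated molecules, by 3.9 kcal/mol; both barriers are in electronic energy in the gas phase. For the remaining level of this pair, set against B3LYP-D3(BJ)/def2-SVP, ωB97X-D/def2-SVP//B3LYP-D3(BJ)/def2-SVP raises the barrier, counted from the separated molecules, by 3.2 kcal/mol; both barriers are in electronic energy in the gas phase.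

How high, then, is the barrier itself at each level? The order of levels stays the same, with the geometry's own level at its head. On the geometries optimised at B3LYP-D3(BJ)/def2-SVP, the saddle point's and those of the minima on both sides, the barrier in electronic energy above the separated molecules in the gas phase comes to 7.3 kcal/mol at B3LYP-D3(BJ)/def2-SVP, 10.6 kcal/mol at M06-2X/6-311+G(d,p), 13.1 kcal/mol at M06-2X/def2-TZVP, 11.2 kcal/mol at ωB97X-D/6-311+G(d,p) and 10.5 kcal/mol at ωB97X-D/def2-SVP.

Now the other end of the path: what is the energy of the product against the reactants at each level? The geometry's own level comes out with a reaction energy that comes to -59.4 kcal/mol between the separate, relaxed molecules of the two sides, in electronic energy at B3LYP-D3(BJ)/def2-SVP in the gas phase. The opening level of the first pair has a reaction energy that comes to -60.0 kcal/mol between the separate, relaxed molecules of the two sides, in electronic energy at M06-2X/6-311+G(d,p)//B3LYP-D3(BJ)/def2-SVP in the gas phase. Its partner in that pair has a reaction energy that comes to -56.3 kcal/mol between the separate, relaxed molecules of the two sides, in electronic energy at M06-2X/def2-TZVP//B3LYP-D3(BJ)/def2-SVP in the gas phase. The second pair opens with a reaction energy that comes to -62.7 kcal/mol between the separate, relaxed molecules of the two sides, in electronic energy at ωB97X-D/6-311+G(d,p)//B3LYP-D3(BJ)/def2-SVP in the gas phase. Its partner closes the list with a reaction energy that comes to -65.7 kcal/mol between the separate, relaxed molecules of the two sides, in electronic energy at ωB97X-D/def2-SVP//B3LYP-D3(BJ)/def2-SVP in the gas phase.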